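Question: for the exo addition of `[CH2:8]=[CH:3][N+](=O)[O-]` to `CO[C:6]1=[CH:9][CH:4]=[CH:1]C1`, how high is the barrier at each level applied to one set of optimised structures, and by how much does each differ from the geometry's own level?

Answer. At the saddle point the reacting atoms C6, C9, C4, C1, C8 and C3 make up a ring of six atoms, and every bond that changes lies in it. The labelled reaction is `CO[C:6]1=[CH:9][CH:4]=[CH:1]C1.O=[N+]([O-])[CH:3]=[CH2:8]>>CO[C@@:6]12C[C@@H:1]([CH:4]=[CH:9]1)[CH2:8][C@@H:3]2[N+](=O)[O-]`. C6 carries the methoxy group and C3 carries the nitro group. Two bonds form: C6-C3 forms, and C1-C8 forms. Within the diene unit, C6-C9 drops to a single bond, C4-C1 drops to a single bond, and C9-C4 rises to a double bond. In the nitroalkene, C3-C8 drops to a single bond. The product `CO[C@@]12C=C[C@@H](C[C@@H]1[N+](=O)[O-])C2` is bicyclic, with methoxy and nitro groups on neighbouring carbons.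

The saddle point and the minima on both sides were optimised at B3LYP-D3(BJ)/def2-SVP; every other level is a single point on those structures. How high is the barrier at the geometry's own level? On convention, what follows is electronic energy at B3LYP-D3(BJ)/def2-SVP in the gas phase wherever nothing else is named, with each barrier counted from the separated molecules. The optimised structures yield a barrier in electronic energy above the separated molecules at B3LYP-D3(BJ)/def2-SVP in the gas phase that comes to 0.1 kcal/mol. The step comes with a reaction energy of -28.3 kcal/mol in electronic energy between the separate, relaxed molecules of the two sides at B3LYP-D3(BJ)/def2-SVP in the gas phase.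

What does the next level give on these structures? The single points lead to a barrier in electronic energy above the separated molecules at ωB97X-D/6-311+G(d,p)//B3LYP-D3(BJ)/def2-SVP in the gas phase that comes to 7.2 kcal/mol. As for the shift, going from B3LYP-D3(BJ)/def2-SVP to ωB97X-D/6-311+G(d,p)//B3LYP-D3(BJ)/def2-SVP, in electronic energy in the gas phase, raises the barrier, counted from the separated molecules, by 7.0 kcal/mol. Beside it stands a reaction energy of -30.5 kcal/mol in electronic energy between the separate, relaxed molecules of the two sides at ωB97X-D/6-311+G(d,p)//B3LYP-D3(BJ)/def2-SVP in the gas phase.

And the remaining level? Here the calculation finds a barrier in electronic energy above the separated molecules at ωB97M-V/def2-TZVP//B3LYP-D3(BJ)/def2-SVP in the gas phase that comes to 9.1 kcal/mol. Its companion is a reaction energy of -30.6 kcal/mol in electronic energy between the separate, relaxed molecules of the two sides at ωB97M-V/def2-TZVP//B3LYP-D3(BJ)/def2-SVP in the gas phase. Against the geometry's own level, going from B3LYP-D3(BJ)/def2-SVP to ωB97M-V/def2-TZVP//B3LYP-D3(BJ)/def2-SVP, in electronic energy in the gas phase, raises the barrier, counted from the separated molecules, by 8.9 kcal/mol.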